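`[CH:3]#[N+:7][O-:9].FC(F)(F)/[N:5]=[CH:2]/c1ccccc1>>FC(F)(F)[N:5]1[CH:3]=[N:7][O:9][C@H:2]1c1ccccc1`

`C=C[C:3]#[N+:7][O-:9].FC(F)(F)/[N:5]=[CH:2]/c1ccccc1>>C=C[C:3]1=[N:7][O:9][C@H:2](c2ccccc2)[N:5]1C(F)(F)F`

One class holds both reactions shown: taken from left to right as drawn, either one is a 1,3-dipolar cycloaddition of a nitrile oxide to an imine.

One change separates the two drawings: the hydrogen on C3 in the hydrogen member is a vinyl group in the vinyl member. The left-hand side of each member holds two separate molecules. One is the nitrile oxide, a chain of C3, N7 and O9, with C3-N7 drawn as a triple bond, a formal positive charge on N7 and a formal negative charge on O9. The other is the imine, the same in both members: N5 carries the trifluoromethyl group, C2 carries a phenyl group and a hydrogen, and N5-C2 is drawn as a double bond. The right-hand side of each member is one molecule with a five-membered ring, running C3, N5, C2, O9, N7 and back to C3, and it has no formal charges.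

The right-hand side has two new bonds, C3-N5 and O9-C2. N5-C2 drops to a single bond. C3-N7 is triple on the left-hand side and double on the right-hand side. Every pair of atoms linked on the left-hand side is still linked on the right-hand side; what is gone is one bond of C3-N7 and one of N5-C2.

The changed group sits directly on C3, an atom whose bonds change. On the left-hand side, C3 is the nitrile oxide carbon; on the right-hand side, it is the ring carbon between N5 and N7.

What is compared throughout is the electronic reaction energy at B3LYP-D3(BJ)/def2-SVP; which member has the lower, that is the more negative, reaction energy is said only for differences above 1.0 kcal/mol; the four numbers rest on the structures optimised in the gas phase; for both members the reaction energy is taken between the separate, relaxed molecules of the two sides, right-hand side less left-hand side.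

The hydrogen member has a reaction energy of -33.3 kcal/mol in the gas phase, the vinyl member one of -31.5 kcal/mol: the hydrogen member is lower in reaction energy by 1.8 kcal/mol.

In a conductor-like polarizable continuum model of toluene, -32.4 kcal/mol is computed as the reaction energy of the hydrogen member, -30.1 kcal/mol as that of the vinyl member; the two differ by 2.3 kcal/mol, with the hydrogen member the lower.

Run the vinyl member's reaction forwards and the hydrogen member's backwards, on paper: the energy of that exchange is the vinyl member's reaction energy less the hydrogen member's.

Putting the conductor-like model of toluene in place of the gas phase shifts the hydrogen member's reaction energy by +0.9 kcal/mol and the vinyl member's by +1.4 kcal/mol; the difference reads +1.8 kcal/mol in the gas phase and +2.3 kcal/mol in the conductor-like model of toluene and so changes by 0.5 kcal/mol.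

For 79 pairs from 66 reactions of the class, the median shift of a reaction energy is 0.4 kcal/mol in size, the median change of a difference 0.4 kcal/mol; eight in ten differences change by 0.8 kcal/mol or less; ranking is possible in the gas phase for 66 pairs: in the conductor-like model of toluene the ranking comes out the same in 65, opposite in none, too close to call in 1; this pair was itself counted.

For one more pair from the class, the difference in the gas phase serves as the estimate in the conductor-like model of toluene, to within 0.8 kcal/mol eight times out of ten; the lower member stays the lower in 65 of 66 pairs that can be ranked; in this class one reaction energy alone shifts no more than a difference changes: 0.4 kcal/mol against 0.4 kcal/mol in the median; the accuracy of the continuum model is not what these counts test.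

Held against that rule, this pair's difference changes by 0.5 kcal/mol, within the rule's 0.8 kcal/mol; the hydrogen member stays the lower member, in the gas phase and in the conductor-like model of toluene.

How often such an estimate holds was counted on some computed cases of the class; for further cases it may hold less often.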